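Student's question: how does this ring give up its two hydrogens, and how high is the climb?

Let us begin with the drawing: `C[C:3]1=[C:2](c2ccco2)[CH2:4]O[CH2:8]1>>C[c:3]1[c:2](-c2ccco2)[cH:4]o[cH:8]1.[H][H]`. The ring of the reactant has five members, one of them an oxygen. C2 and C3 share the double bond of that ring. C2 carries a furyl group, and C3 carries a methyl group. C4 stands next to C2 and bears H4, C8 stands next to C3 and bears H8, and the ring oxygen links C4 and C8. As drawn, from left to right, this step is a loss of dihydrogen from a five-membered ring (a 1,4-elimination across the ring). H4-C4 and C8-H8 break, and H4-H8 forms. In the drawn product C4-C2 and C3-C8 each rise to a double bond, and C2-C3 drops to a single bond.

What might one foresee from these structures alone? One would expect the price of stretching both carbon-hydrogen bonds to be paid at the start of the climb. The forecaster reasoned that the gain from the new ring would come only towards the end of it. The forecaster reasoned that the transition state would lie roughly midway between the two ends, since H4-H8 would have to be developed by then. The forecaster thought the two breaking bonds nearly equivalent, so it reasoned that the path would run in one stage. The forecaster reasoned that the furyl group on C2 would stabilise developing character at C4 better than the methyl group on C3 would at C8 (probably a mistake, since the furyl group is conjugated through the double bond with such character at C8 rather than at C4), so on that premise H4-C4 should lengthen slightly ahead of C8-H8.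

Now for the calculation, and let us take it slowly along the path. What follows is electronic energy at B3LYP-D3(BJ)/def2-SVP in the gas phase wherever nothing else is named, with each barrier counted from the minimum at the reactant end of the path. The bond orders are of Wiberg's kind, in the IAO basis.

Watch H4 and H8 on their two carbons. 2% into the stretch of the path in which the bonds change, the electronic energy at B3LYP-D3(BJ)/def2-SVP in the gas phase stands at 23.0 kcal/mol above the minimum at the reactant end of the path; H4-H8 is 1.66 Å long (bond order 0.04), H4-C4 is 1.16 Å long (0.87), C8-H8 is 1.18 Å long (0.86).

Where does the transition state lie? The transition state lies at 38% of the stretch of the path in which the bonds change.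

How high does it stand? The calculation reaches a barrier of 55.4 kcal/mol in electronic energy above the minimum at the reactant end of the path at ωB97M-V/def2-TZVP//B3LYP-D3(BJ)/def2-SVP in the gas phase. Along the path itself the figure is a barrier of 52.6 kcal/mol in electronic energy above the minimum at the reactant end of the path at B3LYP-D3(BJ)/def2-SVP in the gas phase. The blind forecast of 46.0 kcal/mol for the barrier in electronic energy above the minimum at the reactant end of the path at B3LYP-D3(BJ)/def2-SVP in the gas phase lies 6.6 kcal/mol under the calculated value.

Its place on the way comes next. The blind forecast that the transition state would be central holds: judged by how far the bond changes have come at the transition state, 49% on average (under 40% early, over 60% late), the transition state is central; the per cent of the stretch says where it lies on the way, which is another measure. On the shape of the path, the blind forecast that the path would run in one stage holds: the path runs in one stage.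

Do the bonds change together or one after the other? The forecast that H4-C4 would change before C8-H8 along the path does not hold: along the path C8-H8 and H4-C4 change together. C8-H8 reaches half of its change at 37% of the stretch of the path in which the bonds change, and H4-C4 reaches half of its change at 38% of that stretch. At the transition state, C8-H8 and H4-C4 are about equally far along.

Now H4-H8 once more, with H4-C4 and C8-H8 beside it. 72% into the stretch of the path in which the bonds change, the electronic energy at B3LYP-D3(BJ)/def2-SVP in the gas phase stands at 38.4 kcal/mol above the minimum at the reactant end of the path; H4-H8 is 0.79 Å long (bond order 0.84), H4-C4 is 1.86 Å long (0.12), C8-H8 is 1.89 Å long (0.11).

The point at 72% of that stretch is not the path's end: its energy stands 23.3 kcal/mol above the minimum at the product end of the path. The calculation gives a reaction energy of 15.1 kcal/mol in electronic energy between the minima at the two ends of the path at B3LYP-D3(BJ)/def2-SVP in the gas phase.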